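Let us start with what the drawing tells us. The reactant `Cc1n[c:2](O)[nH:4][cH:7]1` is a five-membered ring with two nitrogens. C7 is a ring carbon that carries H7, and its ring neighbours are N4 and the carbon that bears the methyl group. N4 already holds a hydrogen of its own, and on its other side sits C2, the carbon with the hydroxyl group. In the product `CC1=[C-:7][NH2+:4][C:2](O)=N1` the same ring is drawn with a negative formal charge on C7 and a positive one on N4, which now carries two hydrogens. So the bookkeeping is short. C7-H7 breaks. N4-H7 forms. C7 and N4 are bonded to each other, so the three reacting atoms make a three-membered ring as H7 crosses.

What would we guess with nothing but the drawing? The forecaster pictured H7 bridging C7 and N4 at once, and it reasoned that a single bridged structure should mean one passage over one transition state. The forecaster argued that the bond from C7 to its hydrogen would be strong and that N4, already holding a hydrogen, would pull weakly on a second one. It expected the charge-separated product to lie well above the reactant, with no surroundings that could help. The forecaster concluded that the barrier should be very high and that the transition state should look like the product. The forecaster thought the old bond would have to stretch a good way before H7 could come within bonding reach of N4, so that the breaking should develop ahead of the making.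

Now we walk the path. Two conventions go on the board: what follows is electronic energy at B3LYP-D3(BJ)/def2-SVP in the gas phase wherever nothing else is named, with each barrier counted from the minimum at the reactant end of the path, and by bond order is meant the Wiberg bond order in the IAO basis, by charge the IAO charge.

We stop on the way up and look at where H7 stands between its two partners: 27% into the stretch of the path in which the bonds change, the electronic energy at B3LYP-D3(BJ)/def2-SVP in the gas phase stands at 81.0 kcal/mol above the minimum at the reactant end of the path; N4-H7 is 1.42 Å long (bond order 0.17), C7-H7 is 1.21 Å long (0.73).

The next thing to look for is the top. The calculation places it so that the transition state lies at 59% of the stretch of the path in which the bonds change. For the height the calculation gives a barrier of 95.7 kcal/mol in electronic energy above the minimum at the reactant end of the path at B3LYP-D3(BJ)/def2-SVP in the gas phase. On the same geometries, the second method gives a barrier of 92.6 kcal/mol in electronic energy above the minimum at the reactant end of the path at ωB97M-V/def2-TZVP//B3LYP-D3(BJ)/def2-SVP in the gas phase. On the height: the blind forecast of 65.0 kcal/mol for the barrier in electronic energy above the minimum at the reactant end of the path at B3LYP-D3(BJ)/def2-SVP in the gas phase came out 30.7 kcal/mol too low. On the position of the top: the blind forecast that the transition state would be late holds: judged by how far the bond changes have come, the transition state is late.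

How do the two bonds to H7 share the crossing? For the new bond, N4-H7 reaches half of its change at 50% of the stretch of the path in which the bonds change. For the old one, C7-H7 reaches half of its change at 46% of that stretch. At the top itself, at the transition state, C7-H7 and N4-H7 are about equally far along. On the sequence: the blind forecast that C7-H7 would change before N4-H7 along the path stays open: the calculation does not settle it. On the shape of the path: the forecast that the path would run in one stage holds: along the path the bonds change in one stage.

Finally we go to the product end of the stretch and ask where H7 has settled and what the energy is there: 95% into the stretch of the path in which the bonds change, the electronic energy at B3LYP-D3(BJ)/def2-SVP in the gas phase stands at 90.3 kcal/mol above the minimum at the reactant end of the path; N4-H7 is 1.03 Å long (bond order 0.81), C7-H7 is 1.82 Å long (0.06).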